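What could a forecaster see here, and what could it not? It had the drawn reaction, `C[C:2](C)([CH:6]=[CH2:11])[O:9][c:7]1[cH:4][cH:8][c:1]([c:5](C(F)(F)F)[cH:12]1)-c1ccc2c(cccc2c1)O>>C[C:2](C)=[CH:6][CH2:11][C@@H:12]1[C:7]([CH:4]=[CH:8][C:1](=[C:5]1C(F)(F)F)c1ccc2c(cccc2c1)O)=[O:9]`, with the bonds that change marked on it, and it had the level and the medium. It had no energy, no length and no bond order from the calculation.

What happens here is a Claisen shift of an allyl aryl ether.

What does the drawing itself settle? In the reactant, O9 links the ring carbon C7 to C2, and C2 carries two methyl groups and the vinyl group made of C6 and C11. Beside C7 in the ring stands C12, which carries a hydrogen. Beside C12 stands C5 with the trifluoromethyl group, and C1 carries the naphthol substituent. Between the two drawings, C2-O9 breaks and C11-C12 forms. C6-C2 becomes a double bond, C11-C6 becomes single and O9-C7 rises to a double bond. The product ring holds a carbonyl group at C7, double bonds at C4-C8 and C1-C5, and a saturated C12 bearing the new side chain. The drawing leaves two questions open: how high the barrier is, and how stretched the two bonds are at the transition state.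

The forecaster reasoned that the two methyl groups on C2 would weaken the carbon-oxygen bond. It reasoned that they should also stabilize the developing allyl-like fragment and lower the barrier. The forecaster expected a loose transition state with the carbon-oxygen bond well stretched. The forecaster reasoned that the trifluoromethyl group beside C12 would hamper the approach of C11 and keep the forming bond long. It judged that the electronic effects of that group would roughly cancel. The forecaster concluded with one figure for the barrier and one length for each of the two bonds. It expected C11-C12 to be the longer of the two.

Three quantities have to be known, then: the barrier and the two lengths.

Both geometries and energies were produced by OrbMol v2, which is a neural network potential. The zero is the minimum on the reactant side, with gas-phase electronic energy.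

How high is the barrier? The calculation gives a 33.5 kcal/mol barrier. The blind guess of 31.0 kcal/mol for the barrier turned out 2.5 kcal/mol too low. The path was traced from one starting conformer.

And the product side? Here the computed energies give a 9.9 kcal/mol reaction energy from one end of the path to the other.

Before any length, what has to be known about how far the bonds have changed? Bond orders are of Wiberg's kind, computed with GFN2-xTB. For the two bonds drawn as breaking and forming, the computation yields C2-O9 with a bond order of 0.24 at the saddle and C11-C12 with a bond order of 0.33. The chain of C2, C6 and C11 shows C6-C2 with a bond order of 1.41 and C11-C6 with a bond order of 1.48. And the link between the oxygen and the ring? That link appears as O9-C7 with a bond order of 1.47. Around the ring, the computed structure has C7-C12 with a bond order of 1.19, C5-C12 with a bond order of 1.26 and C7-C4 with a bond order of 1.17. Further ring bonds show C4-C8 with a bond order of 1.62, C8-C1 with a bond order of 1.24 and C1-C5 with a bond order of 1.50.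

Now the lengths. How stretched is the bond that breaks? The optimised structures give C2-O9 at 1.46 Å at the reactant end of the path and C2-O9 measuring 2.17 Å at the saddle point. The guess of 2.35 Å for C2-O9 came out 0.18 Å too long.

What about the bond that forms? The computed structures show C11-C12 at 1.57 Å at the product end of the path and C11-C12 measuring 2.17 Å in the transition state. The forecast of 2.45 Å for C11-C12 was 0.28 Å too long. The potential mimics ωB97M-V/def2-TZVPD. To match DFT on similar steps, the energy of the saddle point was lowered by three tenths of a kcal/mol.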